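`c1ccc([C:6]#[N+:8][CH2-:3])cc1.C[C:4]#[C:1]c1ccoc1`

What happens, bond by bond, when this ylide meets this alkyne?

The groups on the reacting atoms can be read straight off the drawing: a phenyl ring on C6, two hydrogens on C3, a methyl group on C4 and a furan ring on C1, in `c1ccc([C:6]#[N+:8][CH2-:3])cc1.C[C:4]#[C:1]c1ccoc1>>C[C:4]1=[C:1](c2ccoc2)[CH2:3][N:8]=[C:6]1c1ccccc1`. The step drawn here, read from left to right, is a 1,3-dipolar cycloaddition of a nitrile ylide to an alkyne.

Take the ylide as a chain of three atoms: C6, N8 and C3. C6 is joined to N8 by a triple bond and carries the phenyl ring directly. N8 stands in the middle, bears the formal positive charge and has no substituent of its own. C3 is a methylene end, drawn with the formal negative charge and a single bond to N8.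

The alkyne has a carbon-carbon triple bond between C4 and C1, and each of these two carbons bears one group. The methyl group sits on C4. The furan ring sits on C1, attached through a ring carbon one atom removed from the ring oxygen. The phenyl and furan rings are drawn unchanged on both sides of the arrow.

Two bonds form, and each joins an end of the ylide to a carbon of the alkyne. C6-C4 forms, linking the phenyl-bearing carbon to the methyl-bearing carbon. C3-C1 forms, linking the methylene end to the furan-bearing carbon. C4-C1 drops to a double bond.

What is new in the product is a neutral five-membered ring of C6, C4, C1, C3 and N8, with N8 now double-bonded to C6 and the formal charges gone.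

B3LYP-D3(BJ)/def2-SVP, gas phase, for energies, geometries and harmonic frequencies alike; in this class two molecules meet at the saddle point, and both barriers count from the separated molecules. Added here is the change in zero-point energy, the energy that a molecule's vibrations keep even at absolute zero. In electronic energy 8.2 kcal/mol, with zero-point energy 9.0 kcal/mol: this reaction's correction comes to +0.8 kcal/mol. Over 31 counted reactions of the class: a median of +0.7 kcal/mol, +0.4 kcal/mol to +1.1 kcal/mol for four in five. A margin of 0.4 kcal/mol around the electronic barrier plus 0.7 kcal/mol took in at least four in five of these reactions: keep it for a further reaction. This reaction's own sum, 8.9 kcal/mol, misses the computed 9.0 kcal/mol by 0.1 kcal/mol: inside the margin.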